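`[RhH2+:5]<-1<-2(<-[OH]C)(<-[CH:4]([C@@]3(C)CC4[C@H](O)C=C[C@@H](O)C=4C[C@H]3C(=C)C)=[CH2:3]1)<-[P:6](C)(C)CCC[P:1]2(C)C`

A: Much holds still across this step: the fused pair of six-membered rings with its hydroxyl groups, the isopropenyl group, the methyl group on the quaternary carbon, and the hydride that stays on Rh5. P1 and P6 also stay on the metal, each with two methyl groups, and they form a six-membered ring with Rh5 through a three-carbon chain.

B: Here is the step. `[RhH2+:5]<-1<-2(<-[OH]C)(<-[CH:4]([C@@]3(C)CC4[C@H](O)C=C[C@@H](O)C=4C[C@H]3C(=C)C)=[CH2:3]1)<-[P:6](C)(C)CCC[P:1]2(C)C>>[RhH+:5]<-1(<-[OH]C)([C@@H:4]([CH3:3])[C@]2(CC3=C(C[C@H]2C(C)=C)[C@H](O)C=C[C@H]3O)C)<-[P:6](C)(CCC[P:1]1(C)C)C` Both geometries and energies were taken from OrbMol v2, a neural network potential.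

A: At the start, a vinyl group on the quaternary carbon sits side-on on Rh5 through C4 and C3, and H5 sits on the same metal. In the starting complex Rh5 carries bis(dimethylphosphino)propane and methanol. The alkene inside one ring, the alkene at the ring fusion and the isopropenyl group all stay away from the metal.

B: The system carries a single positive charge in all, with no counterion. What kind of step is drawn?

A: In kind, the step is an insertion of an alkene into one rhodium-hydrogen bond of a cationic dihydride. In the end drawing, C4 carries Rh5 and the quaternary carbon, and C3 has become a methyl group.

B: Which bonds change?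

A: C3-H5 forms, and Rh5-H5 and Rh5-C3 pass into an agostic contact.

B: Does the drawing leave anything open at the end?

A: At the end H5 and C3 are held by Rh5 in an agostic contact, which the drawing omits.

B: Is the alkene in place before H5 moves?

A: At the start the alkene is already lined up with the bond from Rh5 to H5.

B: Were other ligand arrangements computed?

A: Forms with the ligands rearranged were not computed.

B: How does the metal let go of H5 and C3?

A: Rh5-H5 passes from 1.57 Å through 1.62 Å in the transition structure to 1.83 Å. Rh5-C3 is 2.28 Å in the reactant form, 2.24 Å at the saddle and 2.31 Å in the product form. Rh5-C4 goes from 2.17 Å at the saddle point to 2.08 Å in the product form.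

B: What happens along the carbon chain?

A: C4-C3 passes from 1.37 Å in the reactant form to 1.42 Å at the saddle and to 1.50 Å in the product form. In the product form C3-H5 comes to 1.19 Å.

B: What of C3-H5 at the transition state?

A: The saddle-point length of C3-H5 is left out, as the method fixes it less well.

B: And the phosphorus atoms?

A: Rh5-P1 is 2.40 Å in the reactant form, 2.33 Å at the transition state and 2.24 Å in the product form. Rh5-P6 goes from 2.26 Å in the reactant form to 2.31 Å at the saddle and to 2.36 Å in the product form.

B: What stands behind the energies?

A: OrbMol v2 approximates ωB97M-V/def2-TZVPD, and a small network trained at that level on like steps corrected the electronic energies. Read them in this frame.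

B: The scale is gas-phase electronic energy, from the first minimum.

A: The step climbs a 4.0 kcal/mol barrier. A single starting conformer stands behind the barrier.

B: The profile also holds a return barrier of 6.1 kcal/mol.

A: The second minimum sits 2.1 kcal/mol below the first.

B: What stays outside these figures?

A: Electronic energies include no zero-point energy, and a hydrogen moves in this step.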